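In `Fc1ccc([C@H:7]2[CH:4]=[CH:3][O:1]2)cc1` a para-fluorophenyl group and one hydrogen sit on C7, and C7 is bonded to O1 and C4. O1 is the only heteroatom of the ring and links C7 to C3. C3 and C4 each carry one hydrogen and are joined by the ring's double bond. The ring in this molecule has four members, one oxygen and three carbons. The fluorine stands para to the carbon of the benzene ring that is joined to C7; neither it nor the benzene ring takes part in the bond changes as drawn. On the right of the arrow stands `Fc1ccc(/[CH:7]=[CH:4]/[CH:3]=[O:1])cc1`, an open chain with the aryl group on C7 and an aldehyde group at the other end, formed by C3 and O1. C7, C4 and C3 each keep their one hydrogen. Reading the two drawings against each other, O1-C7 breaks. O1-C3 rises to a double bond. C4-C7 rises to a double bond. C3-C4 drops to a single bond.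

As drawn, from left to right, this step is a four-electron ring opening of a 2H-oxete.

The drawings fix the two ends and leave open how high the path climbs, where the transition state stands and how the bond changes are spaced along the way. The level is B3LYP-D3(BJ)/def2-SVP in the gas phase and the energies are given in electronic energy, unless something else is named; a barrier is counted from the minimum at the reactant end of the path. Bond orders are Wiberg bond orders in the IAO basis.

The bond to look at is O1-C7, which ties the ring oxygen to the carbon bearing the aryl group. At 22% of the stretch of the path in which the bonds change the electronic energy at B3LYP-D3(BJ)/def2-SVP in the gas phase is 10.2 kcal/mol above the minimum at the reactant end of the path, with O1-C7 at 1.73 Å (bond order 0.76).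

Where does the transition state lie? The transition state lies at 54% of the stretch of the path in which the bonds change. Judged by how far the bond changes have come, the transition state is central. How high does it stand? The climb comes out as a barrier of 15.9 kcal/mol in electronic energy above the minimum at the reactant end of the path at B3LYP-D3(BJ)/def2-SVP in the gas phase. Beside it stands a barrier of 20.2 kcal/mol in electronic energy above the minimum at the reactant end of the path at ωB97M-V/def2-TZVP//B3LYP-D3(BJ)/def2-SVP in the gas phase.

In how many stages do the bonds change? Along the path the bonds change in one stage. Where along the stretch does O1-C7 reach the midpoint of its change? O1-C7 reaches half of its change at 55% of the stretch of the path in which the bonds change.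

Attention returns to O1-C7. At 74% of the stretch of the path in which the bonds change the electronic energy at B3LYP-D3(BJ)/def2-SVP in the gas phase is 12.5 kcal/mol above the minimum at the reactant end of the path, with O1-C7 at 2.12 Å (bond order 0.27). At 74% of that stretch the path is not yet at its end: the energy there lies 45.9 kcal/mol above the minimum at the product end of the path. For the step as drawn, the calculation gives a -33.4 kcal/mol reaction energy in electronic energy between the minima at the two ends of the path at B3LYP-D3(BJ)/def2-SVP in the gas phase.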